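What happens to the bonds in the step `Fc1ccc([N:7]=[N+:6]=[N-:4])cc1.CO/[CH:9]=[CH:2]/[N+](=O)[O-]>>CO[C@@H:9]1[N:4]=[N:6][N:7](c2ccc(F)cc2)[C@H:2]1[N+](=O)[O-]`, how far have they come at the transition state, and how high is the barrier?

The bonds change in a ring of five atoms: N7, N6, N4, C9 and C2. The step drawn here, read from left to right, is a 1,3-dipolar cycloaddition of an azide to an alkene. Partner A is `[N-:4]=[N+:6]=[N:7]c1ccc(F)cc1`, which bears N4, N6 and N7, and partner B is `CO/[CH:9]=[CH:2]/[N+](=O)[O-]`, which bears C2 and C9.

Reading the drawing around that ring, two bonds form, N7-C2 and N4-C9. The three nitrogens stay joined in a chain, and C2 and C9 stay joined to each other. C2-C9 drops to a single bond, and N7-N6 drops to a single bond. N4-N6 is drawn double on both sides of the arrow. Every atom of both molecules ends up in the product, and nothing leaves.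

Now the groups on the reacting atoms. N7 carries the fluorophenyl ring, and N4 is the end of the nitrogen chain. C2 carries the nitro group, and C9 carries the methoxy group. The new ring therefore joins the aryl-bearing nitrogen to the nitro-bearing carbon, and the end nitrogen to the methoxy-bearing carbon.

The drawing leaves several questions open. How long are the new bonds at the transition state, and how far have they come? Does the path pass through any intermediate stage? Which partner gives electrons?

The optimised saddle structure has forming bonds of 2.08 Å for N7-C2 and 2.02 Å for N4-C9 at the transition state. The finished ring has an N7-C2 distance of 1.43 Å at the product end of the path and an N4-C9 distance of 1.48 Å. For the bonds in this answer, charges are IAO charges and bond orders are Wiberg bond orders in the IAO basis, at B3LYP-D3(BJ)/def2-SVP. On that scale, N7-C2 has covered 35% of the way to its product bond order at the transition state, and N4-C9 has covered 44% of the way to its product bond order. On average the two forming bonds stand at 40% of their change in bond order, and the saddle point is early. The bonds inherited from the two partners show a bond order of 1.40 for N7-N6 at the transition state, a bond order of 1.34 for C2-C9 and a bond order of 2.03 for N4-N6.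

Next comes the shape of the path. Along the path the bonds change in one stage, and the saddle point has a single imaginary frequency of 436i cm-1. How do the two new bonds share that motion? In this mode, N7-C2 makes up 39% of the stretching of the two forming bonds in the imaginary mode, and N4-C9 makes up 61% of the stretching of the two forming bonds in the imaginary mode.

Which way do electrons go between the two molecules? Partner B has given up 0.03 e of charge at the transition state, and partner A has taken up 0.03 e of charge at the transition state. Which pairing of occupied and empty frontier orbitals has the narrower gap? The gap from the HOMO of partner B to the LUMO of partner A at B3LYP-D3(BJ)/def2-SVP, 6.2 eV, is larger than the gap from the HOMO of partner A to the LUMO of partner B at B3LYP-D3(BJ)/def2-SVP, 4.2 eV.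

Only the energies remain: the height of the saddle point and the place where the step ends. For these, here the level is ωB97M-V/def2-TZVP//B3LYP-D3(BJ)/def2-SVP in the gas phase, energies are told in electronic energy and a barrier is measured from the separated molecules, save where something else is named. The climb to the saddle point comes out as a barrier of 23.0 kcal/mol above the separated molecules, in electronic energy at ωB97M-V/def2-TZVP//B3LYP-D3(BJ)/def2-SVP in the gas phase. The step ends with a reaction energy that comes to -26.7 kcal/mol between the separate, relaxed molecules of the two sides, in electronic energy at ωB97M-V/def2-TZVP//B3LYP-D3(BJ)/def2-SVP in the gas phase.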